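`COC(=O)[C:6](C#N)=[N+:7]=[N-:1].C[C:3](C#N)=[CH2:4]`

The ring in which the bonds change has five members, C6, N7, N1, C3 and C4, and it is closed on the product side of the drawing: `COC(=O)[C:6](C#N)=[N+:7]=[N-:1].C[C:3](C#N)=[CH2:4]>>COC(=O)[C@@:6]1(C#N)[N:7]=[N:1][C@@:3](C)(C#N)[CH2:4]1`. The step drawn here, read from left to right, is a 1,3-dipolar cycloaddition of a diazo compound to an alkene. On the left stand two separate molecules. In the diazo compound, C6 is joined by a double bond to N7, and N7 is bonded to the terminal atom N1; N7 carries a formal positive charge and N1 a formal negative charge. C6 also bears a methyl ester group and a cyano group. The alkene has its double bond between C3 and C4: C4 is a methylene end, and C3 bears a methyl group and a cyano group. On the right stands one cyclic molecule. Two bonds form: C6-C4 joins the diazo carbon to the methylene end, and N1-C3 joins the terminal nitrogen to the substituted alkene carbon. No bond is drawn as broken outright; C6-N7 drops to a single bond, and C4-C3 drops to a single bond. N7 and N1 stand in the ring as an azo unit, doubly bonded to each other and free of formal charge. The product has stereocentres at C6 and C3, each with four different groups, and the drawing gives a definite configuration at each. The level is B3LYP-D3(BJ)/def2-SVP in the gas phase, for geometries and harmonic frequencies too; each reaction energy is the difference between the separate, relaxed molecules of the two sides: what the product side has, less what the reactant side has; throughout this class two molecules become one. This step has an electronic reaction energy of -17.1 kcal/mol; with zero-point energy it stands at -13.7 kcal/mol: a correction of +3.4 kcal/mol. The correction is a change in zero-point energy, the energy that every vibration keeps even at absolute zero: two molecules end as one, so free motion has turned into further vibrations, and the product side holds more zero-point energy. Over all 22,029 computed steps in which two molecules become one, whatever their class, none larger than 28 non-hydrogen atoms, the median correction is +4.5 kcal/mol, four in five from +3.4 kcal/mol to +5.6 kcal/mol; for a step whose class is not counted, that gives: electronic reaction energy plus 4.5 kcal/mol, margin 1.1 kcal/mol. That margin comes from the classes counted, most of them cycloadditions, and holds less often outside them. Among 719 counted steps of this class the median correction is +4.9 kcal/mol; +4.1 kcal/mol to +5.6 kcal/mol holds four in five; this step's own correction lies under that range. On a further step of the class the estimate of the reaction energy with zero-point energy is its electronic reaction energy plus 4.9 kcal/mol, give or take 0.8 kcal/mol, as far as that range reaches from the median; both margins are on the correction between the two kinds of energy, neither on the level's own error. The coarser rule, worked on this step, gives -12.6 kcal/mol where the calculation has -13.7 kcal/mol: 1.1 kcal/mol apart, inside the coarser rule's margin of 1.1 kcal/mol. The class's rule yields -17.1 kcal/mol plus 4.9 kcal/mol, that is -12.2 kcal/mol, and leaves 1.5 kcal/mol to the computed -13.7 kcal/mol: outside the class's margin of 0.8 kcal/mol; here the coarser rule comes nearer.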